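`C[B:3](c1ccc(Cl)cc1)[CH2:5][C:2]#[N:1]`

I start with what is drawn. Boron B3 carries a methyl group and a para-chlorophenyl group. Its third bond goes to the methylene carbon C5. C5 is joined to C2, the carbon of the cyano group, and N1 is the nitrogen of that group. So boron sits on one end of a three-atom chain and has to reach the other end. I write the step down: `C[B:3](c1ccc(Cl)cc1)[CH2:5][C:2]#[N:1]>>C[B:3](c1ccc(Cl)cc1)[N:1]=[C:2]=[CH2:5]`. The step drawn here, read from left to right, is a 1,3 shift of boron from carbon to nitrogen in alpha-boryl nitriles.

Now I read the bonds. B3-C5 breaks. B3-N1 forms. C5-C2 rises to a double bond. C2-N1 is drawn triple on the left and double on the right. The methyl group and the aryl ring stay on boron throughout. I fix that and move on.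

What would one expect from the structures alone? The forecaster reasoned that only boron migrates. It expected one continuous rearrangement through a single cyclic transition state, with no intermediate on the way. The forecaster argued that the strong triple bond should resist bending at C2. The product was expected to sit uphill of the nitrile, and the transition state was expected to be late. The forecaster reasoned that boron would have to be pulled nearly off C5 before N1 could swing in. B3-C5 should then change before B3-N1. It judged the barrier height by weighing the strong triple bond against the bridging orbital on boron.

Now the calculation. The level is B3LYP-D3(BJ)/def2-SVP in the gas phase, the energies are given in electronic energy and a barrier is counted from the minimum at the reactant end of the path, unless something else is named. Bond orders are Wiberg bond orders in the IAO basis.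

My eye goes to B3-N1 and B3-C5. 1% of the way along the stretch of the path in which the bonds change, the electronic energy at B3LYP-D3(BJ)/def2-SVP in the gas phase lies 9.6 kcal/mol above the minimum at the reactant end of the path; B3-N1 measures 2.73 Å (bond order 0.09), B3-C5 measures 1.61 Å (0.89).

How high is the top of the climb? The calculation gives a barrier that comes to 26.9 kcal/mol above the minimum at the reactant end of the path, in electronic energy at ωB97M-V/def2-TZVP//B3LYP-D3(BJ)/def2-SVP in the gas phase. Beside it stands a barrier that comes to 27.7 kcal/mol above the minimum at the reactant end of the path, in electronic energy at B3LYP-D3(BJ)/def2-SVP in the gas phase. The blind forecast of 23.0 kcal/mol for the barrier in electronic energy above the minimum at the reactant end of the path at B3LYP-D3(BJ)/def2-SVP in the gas phase came out 4.7 kcal/mol too low.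

Where does the transition state lie? The transition state lies at 48% of the stretch of the path in which the bonds change. I go back to B3-N1 and B3-C5 once more. 50% of the way along the stretch of the path in which the bonds change, the electronic energy at B3LYP-D3(BJ)/def2-SVP in the gas phase lies 27.6 kcal/mol above the minimum at the reactant end of the path; B3-N1 measures 1.69 Å (bond order 0.62), B3-C5 measures 2.11 Å (0.40). The blind forecast that the transition state would be late does not hold: the two forming and breaking bonds have made 53% of their change in bond order at the transition state, on average: by that measure (under 40% early, over 60% late) it is central; where it lies on the way, in per cent of the stretch, is another measure.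

Do B3-N1 and B3-C5 change together or one after the other? B3-C5 reaches half of its change at 44% of the stretch of the path in which the bonds change, and B3-N1 reaches half of its change at 50% of that stretch. The blind forecast that B3-C5 would change before B3-N1 along the path has the numbers leaning in its favour: they put B3-C5 ahead, though not by enough on every measure for a firm call.

As for the shape of the path, the forecast that the path would run in one stage holds: the path has a single stage.

From the point at 50% of the stretch of the path in which the bonds change, the energy has 35.1 kcal/mol yet to fall to the minimum at the product end of the path. The calculation finds a reaction energy of -7.5 kcal/mol between the minima at the two ends of the path, in electronic energy at B3LYP-D3(BJ)/def2-SVP in the gas phase. With the geometries unchanged, a better level, ωB97M-V/def2-TZVP, gives this step a reaction energy of -0.5 kcal/mol.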